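The reactant end of the path holds two separate molecules, `C[N-:9][N+:6]#[C:3]C(F)(F)F` and `COC(OC)[C:1]#[CH:7]`. In the nitrile imine, a chain of three atoms runs from C3 through N6 to N9. C3 carries the trifluoromethyl group and is drawn with a triple bond to N6, which bears the formal positive charge. N9 bears the formal negative charge and a methyl group. In the alkyne, C1 and C7 share a triple bond. C7 is the terminal carbon and carries a hydrogen, while C1 carries the carbon that holds two methoxy groups. The drawn product is `COC(OC)[c:1]1[c:3](C(F)(F)F)[n:6][n:9](C)[cH:7]1`. The step drawn here, read from left to right, is a 1,3-dipolar cycloaddition of a nitrile imine to an alkyne.

Reading the two sides against each other, two bonds form, C3-C1 and N9-C7. Each joins an end of the chain to an end of the alkyne's triple bond, so a ring closes. The ring of the drawn product has five atoms: C1, C3, N6, N9 and C7. C3-N6 and C1-C7 are drawn as triple bonds on the left and as ring bonds on the right. The substituents keep their places: the trifluoromethyl group on C3, the methyl group on N9, the carbon with the two methoxy groups on C1, and the hydrogen on C7.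

Three matters stay open in the drawings: where on the path the transition state stands, how high it stands, and how far the forming bonds have come there. Two conventions hold from here on: unless the sentence names something else, read every energy as electronic energy at B3LYP-D3(BJ)/def2-SVP in the gas phase and every barrier as measured from the complex of the two partners; the bond orders are of Wiberg's kind, in the IAO basis.

Where does the transition state lie? The transition state lies at 21% of the stretch of the path in which the bonds change. How high does it stand? The calculation gives a barrier of 7.0 kcal/mol in electronic energy above the complex of the two partners at B3LYP-D3(BJ)/def2-SVP in the gas phase. Right beside it stands a barrier of 9.6 kcal/mol in electronic energy above the complex of the two partners at ωB97M-V/def2-TZVP//B3LYP-D3(BJ)/def2-SVP in the gas phase. How far have the two forming bonds come at that point? Early or late is judged here by the bond orders: on average the two forming bonds have come 15% of their way at the transition state (early under 40%, late over 60%), which makes it early; the place on the way, in per cent of the stretch, is a second measure. Along the path the bonds change in one stage.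

The pairs to watch along the path are C3 with C1 and N9 with C7. 24% of the way along the stretch of the path in which the bonds change, the electronic energy at B3LYP-D3(BJ)/def2-SVP in the gas phase lies 6.9 kcal/mol above the complex of the two partners; C3-C1 measures 2.32 Å (bond order 0.24), N9-C7 measures 2.38 Å (0.22). Then the same four atoms, C3, C1, N9 and C7, come up again. 97% of the way along that stretch, the energy lies at -86.9 kcal/mol; C3-C1 measures 1.49 Å (bond order 1.22), N9-C7 measures 1.41 Å (1.20). The path goes on beyond the point at 97% of that stretch: the energy there is still 25.9 kcal/mol above the minimum at the product end of the path. For the whole step the calculation has a reaction energy of -112.8 kcal/mol in electronic energy between the minima at the two ends of the path at B3LYP-D3(BJ)/def2-SVP in the gas phase.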